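In `CO[C-:5]([CH:7]=[CH2:3])[N+:4]#[C:6]C>>CO[C:5]1=[CH:7][CH2:3][C:6](C)=[N:4]1` the one bond to be made is C6-C3. C7-C3 drops to a single bond, N4-C6 drops from a triple to a double bond, and C5-C7 rises to a double bond. The reactant `[CH2:3]=[CH:7][C-:5]([N+:4]#[C:6]C)OC` has a formal negative charge on C5 and a formal positive charge on N4. C5 bears the methoxy group and the vinyl group, whose inner carbon is C7 and whose terminal methylene carbon is C3. N4 is triply bonded to C6, and C6 bears the methyl group. C3 and C6 stand at the two ends of the open chain C3, C7, C5, N4, C6, so joining them closes a ring. The product `CO[C:5]1=[CH:7][CH2:3][C:6](C)=[N:4]1` is a five-membered ring with one nitrogen atom, and it carries no formal charges. Its ring atoms, in sequence, are C5, C7, C3, C6 and N4. C5 keeps the methoxy group, C6 keeps the methyl group, and C3 is a ring methylene carbon.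

The step drawn here, read from left to right, is a 1,5-electrocyclisation of a C-vinyl nitrile ylide.

Energies and bond orders enter the account from here on: barriers are counted from the minimum at the reactant end of the path; unless something else is named they are given in electronic energy, in the gas phase, at B3LYP-D3(BJ)/def2-SVP. By bond order is meant the Wiberg bond order in the IAO basis, by charge the IAO charge. The drawing fixes which atoms connect, and it leaves three things open: the height of the barrier, the place of the transition state on the path, and the progress of C6-C3 along it.

How high is the barrier to closing C6-C3? The calculation finds a barrier in electronic energy above the minimum at the reactant end of the path at B3LYP-D3(BJ)/def2-SVP in the gas phase that comes to 9.1 kcal/mol. Beside it stands a barrier in electronic energy above the minimum at the reactant end of the path at ωB97M-V/def2-TZVP//B3LYP-D3(BJ)/def2-SVP in the gas phase that comes to 7.4 kcal/mol. Where does the transition state lie? The transition state comes at 35% of the stretch of the path in which the bonds change. How far has the bond change come there? Judged by how far the bond change has come at the transition state, 24% (under 40% early, over 60% late), the transition state is early; the per cent of the stretch says where it lies on the way, which is another measure. The path runs in one stage.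

At what point of the stretch does C6-C3 reach the midpoint of its change? C6-C3 reaches half of its change at 54% of the stretch of the path in which the bonds change. C6 and C3 are the atoms to look at next: at 51% of the stretch of the path in which the bonds change the electronic energy at B3LYP-D3(BJ)/def2-SVP in the gas phase is 6.2 kcal/mol above the minimum at the reactant end of the path, with C6-C3 at 2.26 Å (bond order 0.50). Then C3 and C6 again: at 98% of that stretch the energy is -32.6 kcal/mol, with C6-C3 at 1.67 Å (bond order 0.95). The point at 98% of that stretch is not the path's end: its energy stands 13.7 kcal/mol above the minimum at the product end of the path. The step has a -46.3 kcal/mol reaction energy in electronic energy between the minima at the two ends of the path at B3LYP-D3(BJ)/def2-SVP in the gas phase. With the geometries unchanged, a better level, ωB97M-V/def2-TZVP, gives this step a reaction energy of -53.6 kcal/mol.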